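On the reactant side of `COC(=O)C[C:8](=[CH2:3])[CH2:6][S@@:7](C)=[O:2]>>COC(=O)C[C:8]([CH2:3][O:2][S:7]C)=[CH2:6]`, S7 carries O2 and a methyl group and sits on the methylene C6. C6 hangs on C8, C8 is drawn double to the terminal methylene C3, and C8 also holds a methylene leading to the methyl ester group. Reading across the arrow: C3-O2 forms, C6-S7 breaks, C8-C6 rises to a double bond and C3-C8 drops to a single bond. At the transition state the reacting atoms form a ring of five atoms: O2, S7, C6, C8, C3.

As drawn, from left to right, this step is a [2,3]-sigmatropic rearrangement of an allylic sulfoxide or selenoxide (the Mislow-Evans type).

The forecaster reasoned that the methylene would insulate the ester group from the pi system. It reasoned that the methyl on sulfur would be a spectator. The forecaster judged that the cleaving carbon-sulfur bond would be weak and that the sulfoxide would deliver its oxygen across a short loop. From this one would expect a barrier close to that of an unactivated allylic sulfoxide. The forecaster reasoned that the product would lie above the reactant, since the polarized sulfur-oxygen link would give way to a weaker oxygen-sulfur single bond plus a carbon-oxygen bond.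

Now for the numbers, and for keeping straight which barrier is which. What follows is electronic energy at ωB97M-V/def2-TZVP on geometries from B3LYP-D3(BJ)/def2-SVP in the gas phase wherever nothing else is named, with each barrier counted from the reactant at its lowest located minimum.

The calculation gives a 29.9 kcal/mol barrier in electronic energy above the reactant at its lowest located minimum at ωB97M-V/def2-TZVP//B3LYP-D3(BJ)/def2-SVP in the gas phase. As to the height of this hill, the blind forecast of 23.0 kcal/mol for the barrier in electronic energy above the reactant at its lowest located minimum at ωB97M-V/def2-TZVP//B3LYP-D3(BJ)/def2-SVP in the gas phase lies 6.9 kcal/mol under the calculated value.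

Next on the ladder stands a 29.3 kcal/mol barrier in electronic energy with zero-point energy above the reactant at its lowest located minimum at ωB97M-V/def2-TZVP//B3LYP-D3(BJ)/def2-SVP in the gas phase. Then comes a 28.9 kcal/mol barrier in enthalpy above the reactant at its lowest located minimum at ωB97M-V/def2-TZVP//B3LYP-D3(BJ)/def2-SVP in the gas phase.

The free energy of activation is the free-energy difference between the saddle point and the reactant, the quantity that enters a rate expression at a given temperature and standard state.

The first version of it is a 30.3 kcal/mol barrier in free energy (harmonic, 1 atm) above the reactant at its lowest located minimum at ωB97M-V/def2-TZVP//B3LYP-D3(BJ)/def2-SVP in the gas phase. Treating the vibrations differently leads to a 29.8 kcal/mol barrier in free energy (low modes after Grimme, 1 atm) above the reactant at its lowest located minimum at ωB97M-V/def2-TZVP//B3LYP-D3(BJ)/def2-SVP in the gas phase. Switching the standard state leaves a 30.3 kcal/mol barrier in free energy (harmonic, 1 M) above the reactant at its lowest located minimum at ωB97M-V/def2-TZVP//B3LYP-D3(BJ)/def2-SVP in the gas phase. The same switch on the other treatment leaves a 29.8 kcal/mol barrier in free energy (low modes after Grimme, 1 M) above the reactant at its lowest located minimum at ωB97M-V/def2-TZVP//B3LYP-D3(BJ)/def2-SVP in the gas phase.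

Now the starting point of the count. This step has a second zero, which gives a 28.6 kcal/mol barrier in electronic energy above the minimum at the reactant end of the path at ωB97M-V/def2-TZVP//B3LYP-D3(BJ)/def2-SVP in the gas phase.

Last, where the step leads. The path ends with a reaction energy in electronic energy between the minima at the two ends of the path at ωB97M-V/def2-TZVP//B3LYP-D3(BJ)/def2-SVP in the gas phase that comes to 0.8 kcal/mol. The geometry method alone has a reaction energy in electronic energy between the minima at the two ends of the path at B3LYP-D3(BJ)/def2-SVP in the gas phase that comes to -9.1 kcal/mol. The relaxed partners show a reaction energy in electronic energy between the separate, relaxed molecules of the two sides at ωB97M-V/def2-TZVP//B3LYP-D3(BJ)/def2-SVP in the gas phase that comes to 2.1 kcal/mol. The blind forecast of 5.0 kcal/mol for the reaction energy in electronic energy between the separate, relaxed molecules of the two sides at ωB97M-V/def2-TZVP//B3LYP-D3(BJ)/def2-SVP in the gas phase lies 2.9 kcal/mol over the calculated value.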